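Student: How close can one come to the barrier and the saddle-point geometry of this fragmentation from the drawings alone?

The forecaster could see the drawn structures, the list of bonds that change, and the method that was to be used; it saw nothing that the calculation produced. The reaction is `[H]/N=[CH:6]/[C:9](C)=[C:3](/N)[N:7](N)N>>C[C:9]#[C:3]N.[H]/N=[CH:6]/[N:7](N)N`. In the reactant `[H]/N=[CH:6]/[C:9](C)=[C:3](/N)[N:7](N)N`, the imine carbon C6 is bonded to C9, C9 carries a methyl group and is doubly bonded to C3, and C3 bears an amino group and the nitrogen N7, which has two amino groups of its own. On the product side there are two molecules, `C[C:9]#[C:3]N` and `[H]/N=[CH:6]/[N:7](N)N`. Setting the two sides next to each other, N7-C6 forms, C9-C6 breaks and N7-C3 breaks. At the transition state the reacting atoms C6, C9, C3 and N7 form a ring of four atoms.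

The forecaster reasoned that a four-centre arrangement of this kind is electronically unfavourable and should be costly. It argued that two sigma bonds are given up, while only one sigma bond and one pi bond would be gained. The forecaster thought that some features should ease the climb: the lone pair on N7 could reach for C6, the amino group on C3 could support positive character there as N7 departs, and the amino groups on N7 should weaken its bond to C3. Even with these, it expected the barrier to stay high. The forecaster judged the step to be uphill and concluded that the transition state should therefore be late, with both breaking bonds stretched. It expected N7-C3 to be long because its cleavage would be helped by the amino group. It expected C9-C6 to be stretched to a similar degree.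

Bond orders (Wiberg, IAO basis) and IAO charges are ours, at B3LYP-D3(BJ)/def2-SVP on the geometries of the RGD1 data set. The saddle point and the energies are that set's own: electronic energies at B3LYP-D3/TZVP in the gas phase, each side as the set optimised it, each molecule on its own. The set assigned the saddle point to this reaction with a trained classifier, and it reports no path followed from it at a DFT level.

Take the geometry of the four-membered ring to begin with. The optimised saddle point has N7-C3 measuring 2.15 Å at the transition state. On that distance, the forecast of 2.15 Å for N7-C3 is exactly the calculated value and counts as a hit. The carbon-carbon bond comes next, and the same structure shows C9-C6 measuring 1.65 Å. The forecast of 2.00 Å for C9-C6 is 0.35 Å longer than the calculated value. The new bond is there as N7-C6 measuring 1.54 Å.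

The bond orders say how much of each change is present in this one picture. For the two breaking bonds, the bond order of C9-C6 at the transition state, 0.72, is larger than that of N7-C3, 0.27. In shares of the change, N7-C3 has made 74% of its change in bond order at the transition state, and C9-C6 has made 30% of its change in bond order. For the forming bond, N7-C6 has made 71% of its change in bond order. On average the three forming and breaking bonds stand at 58% of their change in bond order. As to where the saddle point stands between the two sides: the blind forecast that the transition state would be late does not hold: this is a central transition state.

Now the energies. The two product molecules give a reaction energy that comes to 38.8 kcal/mol. For the back reaction there is a 39.7 kcal/mol reverse barrier above the separate products. In the forward direction the calculation finds a 78.4 kcal/mol barrier above the reactant. Against this number, the blind forecast of 82.0 kcal/mol for the barrier lies 3.6 kcal/mol over the calculated value.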